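Five atoms make up the ring in which the bonds change, and a sceptic asks to see them drawn: `COC(=O)[C:2](C)=[N+:6]=[N-:5].CC/[CH:4]=[N:1]/C>>CC[C@@H:4]1[C@@:2](C)(C(=O)OC)[N:6]=[N:5][N:1]1C`. C2, N6 and N5 come from the diazo compound, and C4 and N1 come from the imine. C2 carries a methyl group and the ester group, C4 carries an ethyl group, and N1 carries a methyl group. Two bonds form, C2-C4 and N5-N1, and they close the ring. C2-N6 drops to a single bond, and C4-N1 drops to a single bond. The step drawn here, read from left to right, is a 1,3-dipolar cycloaddition of a diazo compound to an imine.

What has to be known before a barrier for this step means anything? Where does the count start? Which level of theory stands behind it? How far does the number move when either is changed? And where does the step end?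

For the energies of this step, unless something else is named, barriers are counted from the separated molecules and given in electronic energy, in the gas phase, at ωB97M-V/def2-TZVP//B3LYP-D3(BJ)/def2-SVP. The saddle point carries a barrier of 23.3 kcal/mol at ωB97M-V/def2-TZVP//B3LYP-D3(BJ)/def2-SVP in the gas phase, in electronic energy, above the separated molecules.

Is that figure the whole answer? The two partners also form a complex, and that minimum at the reactant end of the path is a starting point of its own. The same saddle point also carries a barrier of 28.7 kcal/mol at ωB97M-V/def2-TZVP//B3LYP-D3(BJ)/def2-SVP in the gas phase, in electronic energy, above the complex of the two partners. How far apart do the two zeros lie at the level of the geometries? Counted from the complex of the two partners the barrier in electronic energy at B3LYP-D3(BJ)/def2-SVP in the gas phase is 7.7 kcal/mol higher than counted from the separated molecules. The depth of the complex is no sharp number here: in a double-zeta basis close partners borrow each other's basis functions, and that lowers both the complex and the transition state by a few kcal/mol against the separated molecules.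

Now hold the geometries still and change the method and the basis set. One set of structures, the saddle point and the minima on both sides as optimised at B3LYP-D3(BJ)/def2-SVP, gives a barrier in electronic energy above the separated molecules in the gas phase of 20.4 kcal/mol at B3LYP-D3(BJ)/def2-SVP, 23.8 kcal/mol at B3LYP-D3(BJ)/def2-TZVP, 19.8 kcal/mol at PBE0-D3(BJ)/def2-SVP, 23.6 kcal/mol at ωB97X-D/6-311+G(d,p) and 23.3 kcal/mol at ωB97M-V/def2-TZVP. What does each change do against the level at which the structures were optimised? A sceptic takes the shifts one at a time, and the basis set of the same functional comes up for inspection here: in electronic energy in the gas phase, the change from B3LYP-D3(BJ)/def2-SVP to B3LYP-D3(BJ)/def2-TZVP//B3LYP-D3(BJ)/def2-SVP raises the barrier, counted from the separated molecules, by 3.4 kcal/mol. Next in line is a different functional with its own basis set: in electronic energy in the gas phase, the change from B3LYP-D3(BJ)/def2-SVP to ωB97X-D/6-311+G(d,p)//B3LYP-D3(BJ)/def2-SVP raises the barrier, counted from the separated molecules, by 3.2 kcal/mol. The remaining comparison keeps the basis set: in electronic energy in the gas phase, the change from B3LYP-D3(BJ)/def2-SVP to PBE0-D3(BJ)/def2-SVP//B3LYP-D3(BJ)/def2-SVP moves the barrier, counted from the separated molecules, by 0.6 kcal/mol: the two values count as about the same.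

Where does the step lead? The step ends with a reaction energy of -15.4 kcal/mol at ωB97M-V/def2-TZVP//B3LYP-D3(BJ)/def2-SVP in the gas phase, in electronic energy, between the minima at the two ends of the path. The path also has a reaction energy of -9.2 kcal/mol at B3LYP-D3(BJ)/def2-SVP in the gas phase, in electronic energy, between the minima at the two ends of the path.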